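The question: which bonds does the step `C[C:6]#[N+:2][S-:4].c1coc([C:7]2=[CH:9]CCC2)n1>>C[C:6]1=[N:2][S:4][C@@H:9]2CCC[C@:7]12c1ncco1` change, and what does its calculation say for a further step of the same class? The bonds to be made are C6-C7 and S4-C9, and no bond breaks outright; C7-C9 drops to a single bond, and C6-N2, drawn triple on the left, is drawn double on the right. As drawn, from left to right, this step is a 1,3-dipolar cycloaddition of a nitrile sulfide to an alkene. The nitrile sulfide is a short chain: C6 carries a methyl group and is joined to N2, which bears a formal positive charge, and N2 is joined to S4, which bears a formal negative charge. The alkene is a cyclopentene with an oxazole ring attached through the carbon that lies between the oxygen and the nitrogen of that ring. This oxazole carbon stands on C7, which has no hydrogen, while C9 bears one. The product carries no formal charges. It is a bicycle of two five-membered rings that share one bond: a cyclopentane ring and a new ring holding one nitrogen and one sulfur. The new ring runs from C6 through N2, S4 and C9 to C7. In the product, C7 has four carbon neighbours: C6, C9, a ring methylene and the oxazole carbon. C9 has S4, C7, a ring methylene and its hydrogen. The product is drawn with a defined configuration at C7 and at C9. One set of geometries, optimised at B3LYP-D3(BJ)/def2-SVP, serves both levels; all energies are electronic energies in the gas phase; a reaction energy is the difference between the separate, relaxed molecules of the two sides. For this step the calculation gives a reaction energy of -39.9 kcal/mol at B3LYP-D3(BJ)/def2-SVP and of -36.3 kcal/mol at B3LYP-D3(BJ)/def2-TZVP; that is a shift of +3.6 kcal/mol. Over 792 counted steps of this class, the median shift is +3.6 kcal/mol and eight of ten fall between +2.7 kcal/mol and +4.7 kcal/mol; among those counted, this step lies inside that span. For a further step of this class, add 3.6 kcal/mol to the value at B3LYP-D3(BJ)/def2-SVP, and the result estimates its reaction energy at B3LYP-D3(BJ)/def2-TZVP, usually to within 1.1 kcal/mol, that span's farthest reach from its median; the margin tells how well the one level can stand in for the other in this class, not how accurate either is. On this step -39.9 kcal/mol plus 3.6 kcal/mol gives -36.3 kcal/mol, which is the value computed at B3LYP-D3(BJ)/def2-TZVP to the tenth.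

How often such an estimate holds was counted on some computed cases of the class; for further cases it may hold less often.

With the geometries unchanged, a better level, ωB97M-V/def2-TZVP, gives this step a reaction energy of -48.2 kcal/mol.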